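`C=[CH:8][N:3](N)/[C:2](N)=[N:4]/C`

Start with the ring of atoms in which the bonds change: C8, N3, C2 and N4 make a ring of four atoms at the saddle point. Now read the structures. The reactant is `C=[CH:8][N:3](N)/[C:2](N)=[N:4]/C` and the product is `C=[CH:8][N:4](C)/[C:2](N)=[N:3]/N`. In the reactant the vinyl carbon C8 is bonded to N3, the nitrogen that also carries an amino group. N3 is joined to C2, and C2 is drawn with a double bond to N4, the nitrogen that carries the methyl group.

What has to happen? The vinyl group moves from one nitrogen of the amidine unit to the other. C8-N4 forms and N3-C8 breaks. As drawn, N3-C2 rises to a double bond and C2-N4 drops to a single bond. C2 keeps its own amino group throughout.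

Where do the geometries come from? The saddle point and the minima on both sides were optimised at B3LYP-D3(BJ)/def2-SVP in the gas phase, and every other level is a single point on those structures. A word on conventions before any energy: unless something else is named, an energy here is an electronic energy at B3LYP-D3(BJ)/def2-SVP in the gas phase, and a barrier is counted from the minimum at the reactant end of the path.

Two questions are open. How far does the barrier of this step differ between these levels? And what does the dispersion term do to it?

Take the dispersion term to begin with: at B3LYP-D3(BJ)/def2-SVP, in electronic energy, the D3(BJ) dispersion term moves the barrier, counted from the minimum at the reactant end of the path, by 0.1 kcal/mol, which counts as about the same. Then change both functional and basis set: in electronic energy in the gas phase, the change from B3LYP-D3(BJ)/def2-SVP to ωB97M-V/def2-TZVP//B3LYP-D3(BJ)/def2-SVP lowers the barrier, counted from the minimum at the reactant end of the path, by 1.5 kcal/mol.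

How high is the barrier itself at each level? For this vinyl shift, the barrier in electronic energy above the minimum at the reactant end of the path in the gas phase, always with the saddle point and the minima on both sides as optimised at B3LYP-D3(BJ)/def2-SVP, comes to 56.1 kcal/mol at B3LYP-D3(BJ)/def2-SVP, 56.0 kcal/mol at B3LYP/def2-SVP and 54.6 kcal/mol at ωB97M-V/def2-TZVP.

That leaves the two ends of the path. What separates them in energy? At the geometry's own level you find a reaction energy in electronic energy between the minima at the two ends of the path at B3LYP-D3(BJ)/def2-SVP in the gas phase that comes to 6.8 kcal/mol. With the dispersion term left out, the computed result is a reaction energy in electronic energy between the minima at the two ends of the path at B3LYP/def2-SVP//B3LYP-D3(BJ)/def2-SVP in the gas phase that comes to 7.1 kcal/mol. The remaining single points yield a reaction energy in electronic energy between the minima at the two ends of the path at ωB97M-V/def2-TZVP//B3LYP-D3(BJ)/def2-SVP in the gas phase that comes to 5.5 kcal/mol.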